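`COC(=O)[N-:9][N+:4](C)=[CH2:2].N#CC[C:7]#[CH:1]>>COC(=O)[N:9]1[N:4](C)[CH2:2][C:7](CC#N)=[CH:1]1`

`COC(=O)[N-:9][N+:4](C)=[CH2:2].Clc1cccc([C:7]#[CH:1])c1>>COC(=O)[N:9]1[N:4](C)[CH2:2][C:7](c2cccc(Cl)c2)=[CH:1]1`

The two reactions drawn here belong to one class: read from left to right, each is a 1,3-dipolar cycloaddition of an azomethine imine to an alkyne.

One group separates the two drawings: the substituent on C7 of the alkyne, a cyanomethyl group in the cyanomethyl member and a 3-chlorophenyl group in the 3-chlorophenyl member. In the cyanomethyl member, a methylene carbon joins C7 to the cyano group. In the 3-chlorophenyl member, C7 is bonded directly to a benzene ring that carries chlorine meta to that attachment. C7 is itself a reacting atom, one that gains a bond, so the varied group stands directly on the reacting framework. The other alkyne carbon, C1, is terminal and carries a hydrogen atom in both members.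

The azomethine imine is identical in the two reactions. Its methylene end, C2, is double-bonded to N4, which bears a methyl group and the formal positive charge. N4 is bonded to N9, which bears the formal negative charge and a methoxycarbonyl group.

In both reactions two bonds form: C2-C7 and N9-C1. No bond is drawn as breaking. C2-N4 drops to a single bond, and C7-C1 drops to a double bond.

Each product is a neutral molecule with a five-membered ring that contains two adjacent nitrogen atoms. The ring runs through N9, N4, C2, C7 and C1, with the varied group on C7, a methyl group on N4 and the methoxycarbonyl group on N9.

Both levels use one set of geometries, optimised at B3LYP-D3(BJ)/def2-SVP; a barrier means, for both members, the height above the separated molecules; the numbers compared are electronic energies in the gas phase; no lower barrier is named where the two lie within 1.0 kcal/mol.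

At M06-2X/def2-TZVP the calculation gives 5.8 kcal/mol for the cyanomethyl member and 7.6 kcal/mol for the 3-chlorophenyl member; the cyanomethyl member's is the lower by 1.8 kcal/mol.

At ωB97M-V/def2-TZVP, the cyanomethyl member has a barrier of 4.8 kcal/mol and the 3-chlorophenyl member one of 6.4 kcal/mol, a gap of 1.6 kcal/mol with the cyanomethyl member as the lower.

Set against M06-2X/def2-TZVP, ωB97M-V/def2-TZVP moves the cyanomethyl member's barrier by -1.0 kcal/mol and the 3-chlorophenyl member's by -1.2 kcal/mol; the gap, the 3-chlorophenyl member's barrier less the cyanomethyl member's, goes from +1.8 kcal/mol to +1.6 kcal/mol: a move of 0.2 kcal/mol.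

Among 158 counted pairs that 167 reactions of the class form, by size, the median move is 1.0 kcal/mol for a barrier and 0.2 kcal/mol for a gap, and eight gaps of ten move by 0.3 kcal/mol or less; the order that is called at M06-2X/def2-TZVP, in 119 pairs, stands at ωB97M-V/def2-TZVP in 119, is turned round in none and is too close to call in none; this pair is among those counted.

Should a further pair of this class come up, take the gap at M06-2X/def2-TZVP as the estimate of the gap at ωB97M-V/def2-TZVP, usually to within 0.3 kcal/mol; a single barrier is another matter: its median move, 1.0 kcal/mol, is at least twice the gap's, 0.2 kcal/mol; none of these numbers says how accurate either level is.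

This pair's own move of the gap, 0.2 kcal/mol, lies within the 0.3 kcal/mol that covers eight cases of ten; the cyanomethyl member has the lower barrier at M06-2X/def2-TZVP and at ωB97M-V/def2-TZVP alike: the order holds.

How often such an estimate holds was counted on some computed cases of the class; for further cases it may hold less often.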